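On the nitrile oxide `[CH:9]#[N+:8][O-:1]`, the carbon C9 carries one hydrogen and no other group, N8 stands between C9 and O1, and the formal charges are positive on N8 and negative on O1. In the cyclohexenone `C[C:5]1=[CH:4]CCCC1=O`, the ring double bond joins C4 and C5. C5 bears a methyl group and is bonded to the carbonyl carbon of the ring; C4 bears one hydrogen and is bonded to a ring methylene group. The carbonyl group therefore stands next to C5 and one atom removed from C4, and the six-membered ring is completed by three methylene groups running from C4 to the carbonyl carbon.

The reaction as drawn is `[CH:9]#[N+:8][O-:1].C[C:5]1=[CH:4]CCCC1=O>>C[C@@:5]12C(=O)CCC[C@@H:4]1[CH:9]=[N:8][O:1]2`. In this one step the new bond C9-C4 forms and the new bond O1-C5 forms, while C9-N8 drops to a double bond and C4-C5 drops to a single bond. The formal charges on N8 and O1 are gone in the product.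

That product, `C[C@@:5]12C(=O)CCC[C@@H:4]1[CH:9]=[N:8][O:1]2`, is bicyclic: a five-membered ring of O1, N8, C9, C4 and C5 is fused to the six-membered carbon ring of the enone, and the two rings share C4 and C5. The methyl group stays on C5, which now carries four groups and no hydrogen: the methyl group, the carbonyl carbon, O1 and C4. The ketone stands intact beside C5, so the ring oxygen and the carbonyl group sit on neighbouring carbons. C4 keeps its hydrogen, and C9 keeps its own. The three methylene groups are unchanged, and the product is drawn with a defined configuration at C4 and C5.

This reaction's class has a card, which rests on 51 reactions of our own computing; each is, as drawn, a 1,3-dipolar cycloaddition of a nitrile oxide to an alkene, and has a path that joins its two ends; all of them pair a nitrile oxide with a cyclic enone, and vary in the group on the nitrile oxide's carbon and in the group on the double-bond carbon beside the carbonyl carbon of the cyclohexenone; the same holds of this reaction, which is not one of them. At ωB97M-V/def2-TZVP//B3LYP-D3(BJ)/def2-SVP in the gas phase, all energies are electronic; a barrier counts from the separated molecules. The card's barriers have a median of 12.2 kcal/mol, which is the card's estimate for this reaction; eight of ten lie between 8.6 kcal/mol and 14.5 kcal/mol. The card's test on itself: each member is left out in turn and given the median of the others; the mean absolute error is 2.0 kcal/mol, and 57% of the estimates lie within two kcal/mol. This reaction's barrier from the calculation itself is 14.4 kcal/mol. That lies at the upper edge of the span of the card's middle eight tenths. The estimate came out 2.2 kcal/mol too low, a miss about as large as the card's mean error of 2.0 kcal/mol. At the saddle point, for C9-C4 the card's middle eight tenths run from 2.12 Å to 2.28 Å; the median of all, 2.21 Å, is the estimate; the calculated length, 2.14 Å, lies 0.07 Å from it; for O1-C5 the card's middle eight tenths run from 2.20 Å to 2.56 Å; the median of all, 2.32 Å, is the estimate; the calculated length, 2.50 Å, lies 0.18 Å from it. O1-C5 is the longer of the two forming bonds in the card's estimate and in the calculation alike. By how far its bonds have changed, this is an early transition state.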